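The ring of six atoms in which the bonds change can be read off `CS/[CH:8]=[CH:3]/[CH:6]=[CH2:9].COC(OC)[CH:5]=[O:1]>>COC(OC)[C@H:5]1[CH2:9][CH:6]=[CH:3][C@H:8](SC)[O:1]1`: C9, C6, C3 and C8 come from the diene, C5 and O1 from the aldehyde. C9-C5 forms and C8-O1 forms, closing the ring. C6-C3 rises to a double bond. C9-C6 drops to a single bond, C3-C8 drops to a single bond, and C5-O1 drops to a single bond.

One group is changed, and the diene `C=C/C=C/SC` stays as it is. In `COC([CH:5]=[O:1])OC` C5 carries the dimethoxymethyl group, and in `[O:1]=[CH:5]c1ccccc1Cl` C5 carries the 2-chlorophenyl group. C5 gains a bond in this step, and the varied group stands directly on that atom.

What has to be known? How high is the barrier with each group? Does the change reach only C9-C5, or also C8-O1, one atom removed from C5? Where does each member end?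

The energies need a stated basis before any of them can be trusted: unless something else is named, an energy here is an electronic energy at ωB97M-V/def2-TZVP on geometries from B3LYP-D3(BJ)/def2-SVP in the gas phase and a barrier is counted from the separated molecules. Each member's transition state is the exo one; the endo paths are not compared here. In the calculation, from the 2-chlorophenyl member to the dimethoxymethyl member the barrier in electronic energy above the separated molecules at ωB97M-V/def2-TZVP//B3LYP-D3(BJ)/def2-SVP in the gas phase goes down by 4.3 kcal/mol, from 20.3 kcal/mol to 16.0 kcal/mol.

A barrier is one figure for the whole step. To learn what the group touches, each bond has to be inspected at each transition state, and that needs a measure of bond change: the bond orders are of Wiberg's kind, in the IAO basis, at B3LYP-D3(BJ)/def2-SVP.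

The group sits on C5. The next bond to ask about is C9-C5. Has it come as far in one member as in the other, and how does the mean over both forming bonds compare? The two members are about the same in the mean share of their change in bond order that the two forming bonds have made and the share of its change in bond order that C9-C5 has made, all at the transition state.

Then C8-O1, where O1 is the atom joined to C5. Which of the two new bonds is further along in each member? At the transition state of the 2-chlorophenyl member, C8-O1 is less advanced than C9-C5, and at the transition state of the dimethoxymethyl member, C9-C5 is further along than C8-O1. How much of its change has C8-O1 made in each? The share of its change in bond order that C8-O1 has made at the transition state of the 2-chlorophenyl member, 32%, is larger than that at the transition state of the dimethoxymethyl member, 26%.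

A sceptic wants one figure for how evenly the two new bonds are growing, taken for each member. The synchronicity at the transition state of the 2-chlorophenyl member, 0.75, is larger than that at the transition state of the dimethoxymethyl member, 0.67.

Where does the step end? The ring stands closed in `COC(OC)[C@H]1CC=C[C@H](SC)O1` and in `CS[C@H]1C=CC[C@H](c2ccccc2Cl)O1`. By the calculation, the reaction energy in electronic energy between the separate, relaxed molecules of the two sides at ωB97M-V/def2-TZVP//B3LYP-D3(BJ)/def2-SVP in the gas phase for the dimethoxymethyl member, -33.8 kcal/mol, is lower than that for the 2-chlorophenyl member, -29.1 kcal/mol.

One question remains on the barriers themselves: what do they come to in the calculation that supplied the geometries? Here the barrier in electronic energy above the separated molecules at B3LYP-D3(BJ)/def2-SVP in the gas phase for the 2-chlorophenyl member, 16.0 kcal/mol, is higher than that for the dimethoxymethyl member, 9.4 kcal/mol.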